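Which bonds have to be made and broken in `CCC(=O)[C@@H:7]1[CH2:2][C:3](c2ccccc2)=[N:1]1>>CCC(=O)/[CH:7]=[N:1]\[C:3](c1ccccc1)=[CH2:2]`? Read the two sides against each other, atom by atom. C2-C7 breaks, and nothing new forms between atoms that were apart at the start. The rest is a shift of the double bond: C3-N1 drops to a single bond, while C2-C3 rises to a double bond and N1-C7 rises to a double bond. The reactant is a four-membered ring, and the product has lost that ring and become an open chain. What sits on the reacting atoms? C3 carries the phenyl ring, and C7 carries a carbonyl group with an ethyl group beyond it. The step drawn here, read from left to right, is a four-electron ring opening of a 1-azetine.

Now you have questions to put to the transition state. How far has the breaking bond stretched there? Have the other three bonds moved with it? Does charge build up at either end of the breaking bond? One word on terms before we look: by bond order is meant the Wiberg bond order in the IAO basis, by charge the IAO charge, at B3LYP-D3(BJ)/def2-SVP.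

Start with the bond that breaks. The optimised structures have C2-C7 measuring 1.55 Å at the reactant end of the path and C2-C7 measuring 2.15 Å at the transition state. In terms of bonding, you find a bond order of 0.51 for C2-C7, and C2-C7 has made 50% of its change in bond order. What about the remaining ring bonds? The calculation shows a bond order of 1.28 for C2-C3, a bond order of 1.37 for N1-C7 and a bond order of 1.48 for C3-N1. For the charges, take one end of the breaking bond and compare C2 with a charge of -0.29 e at the reactant end of the path with C2 with a charge of -0.31 e at the transition state. At the other end, compare C7 with a charge of -0.03 e at the reactant end of the path with C7 with a charge of 0.00 e at the transition state.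

Where between reactant and product does this structure stand? The saddle point is central, and the path runs in one stage.

That leaves the energy, and here is the convention you need: what follows is enthalpy at ωB97X-D/def2-SVP on geometries from B3LYP-D3(BJ)/def2-SVP in the gas phase wherever nothing else is named, with each barrier counted from the reactant at its lowest located minimum. How high is the climb? The calculation gives a barrier in enthalpy above the reactant at its lowest located minimum at ωB97X-D/def2-SVP//B3LYP-D3(BJ)/def2-SVP in the gas phase that comes to 37.7 kcal/mol. And where does the step end? It closes with a reaction energy of 8.1 kcal/mol in enthalpy between the separate, relaxed molecules of the two sides at ωB97X-D/def2-SVP//B3LYP-D3(BJ)/def2-SVP in the gas phase.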